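Which bonds change in the step `c1ccc([C:9]2=[N:2][C@@H:3](c3ccncc3)[CH2:7]2)cc1>>c1ccc([C:9](/[N:2]=[CH:3]/c2ccncc2)=[CH2:7])cc1`, and how high is its barrier?

The ring carbon C9 carries a phenyl group, C3 carries one hydrogen and a pyridyl group bonded through the ring carbon opposite the pyridine nitrogen, and C7 carries two hydrogens and no other group, while N2 has no substituent at all.

The step drawn here, read from left to right, is a four-electron ring opening of a 1-azetine.

The four-membered ring holds three carbons and one nitrogen. Going round it from the phenyl-bearing carbon, C9 is double-bonded to N2, N2 is single-bonded to C3, C3 is single-bonded to C7, and C7 is single-bonded back to C9. C3 and C9 lie across the ring from each other and share no bond. C3 is a stereocentre as drawn, with N2, C7, the pyridyl group and hydrogen as its four neighbours. The hydrogens stay on the carbons that carry them, and the phenyl and pyridyl groups stay on C9 and C3.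

One bond breaks: C7-C3, the ring bond between the methylene carbon and the pyridyl-bearing carbon. C7-C9 rises to a double bond. N2-C3 rises to a double bond. C9-N2 drops to a single bond.

The product is an open chain of the four former ring atoms, with a double bond at each end. C7 is now a terminal methylene, and C3 is now a carbon of an imine, drawn trans, with C9 and the pyridyl group on opposite sides of its double bond.

Barriers from the reactant at its lowest located minimum, in electronic energy, in the gas phase, on geometries optimised at B3LYP-D3(BJ)/def2-SVP. 28.2 kcal/mol at B3LYP-D3(BJ)/def2-SVP, 27.0 kcal/mol at B3LYP-D3(BJ)/def2-TZVP: this step's barrier moves by -1.2 kcal/mol between the two. Of its class 328 steps are computed alike: for them that move has a median of -1.3 kcal/mol, and eight of ten lie between -1.7 kcal/mol and -0.7 kcal/mol: this step lies inside that span. The barrier at B3LYP-D3(BJ)/def2-SVP with the class's median added came within 0.6 kcal/mol of the barrier at B3LYP-D3(BJ)/def2-TZVP in eight of ten or more of these steps: allow for as much on a next step of the class. Tried on this step: 26.9 kcal/mol expected, 27.0 kcal/mol found at B3LYP-D3(BJ)/def2-TZVP: off by 0.1 kcal/mol, inside the allowance.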